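`C=[C:6](/[N:9]=[CH:7]/N(C)C)[O:3]C`

Groups as drawn: C6 carries a methylene end through a double bond, the methoxy group through O3, and N9 through a single bond; C7 carries one hydrogen, a dimethylamino group, and a double bond to N9. The step as drawn: `C=[C:6](/[N:9]=[CH:7]/N(C)C)[O:3]C>>C=[C:6]=[N:9][CH:7](N(C)C)[O:3]C`. Steps of two public data sets, computed anew, with the same pattern of forming, breaking and order-changing bonds between the same elements make up its class.

The reactant is an open chain with two recognisable parts joined at N9. On one side sits an enol ether: the methylene carbon, C6, and O3, whose other substituent is a methyl group. On the other side sits a formamidine unit: N9, C7 and the dimethylamino nitrogen. N9 bears no hydrogen and has only C6 and C7 as neighbours, so it is the link between the two parts.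

Four atoms carry all the bond changes: O3, C6, N9 and C7. O3 keeps its methyl group and changes carbon, going between the two carbons that flank N9. The C6-O3 bond breaks and the C7-O3 bond forms in the same step. Across N9, the C7-N9 bond drops to a single bond and the C6-N9 bond rises to a double bond. At the saddle point the reacting atoms form a ring of four atoms. The methylene carbon and the dimethylamino nitrogen stand outside these changes: the methylene end keeps its double bond to C6, and the dimethylamino group stays on C7.

The product is a ketenimine. C6 now bears two double bonds and no oxygen, and C7 is a saturated carbon holding hydrogen, methoxy, dimethylamino and N9.

Electronic energies in the gas phase, barriers from the minimum at the reactant end of the path; both levels on geometries from B3LYP-D3(BJ)/def2-SVP. From M06-2X/def2-TZVP to ωB97M-V/def2-TZVP this step's barrier goes from 65.3 kcal/mol to 61.1 kcal/mol: by -4.2 kcal/mol. Over 72 steps of the class, computed alike, that change has a median of -3.7 kcal/mol; its middle eight tenths run from -4.5 kcal/mol to -2.5 kcal/mol: this step lies inside that span. For a next step of this class computed alike: add the class's median to the barrier at M06-2X/def2-TZVP and allow for 1.2 kcal/mol: in eight of ten or more of these steps the sum lay that near the barrier at ωB97M-V/def2-TZVP. For this step too the sum came within the allowance: 61.6 kcal/mol, 0.5 kcal/mol from its barrier at ωB97M-V/def2-TZVP; taken as it is, the barrier at M06-2X/def2-TZVP misses that at ωB97M-V/def2-TZVP by 4.2 kcal/mol; this step is one of the 72 steps counted.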